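A: Take the bicyclic reactant in `C[C:1]1=[CH:8][C@H:3]2[C:2](=O)[O:4][C@@H:10]1[CH:7]=[C:9]2C(F)(F)F>>C[c:1]1[cH:8][cH:3][c:9](C(F)(F)F)[cH:7][cH:10]1.O=[C:2]=[O:4]`. Bridgehead C3 carries the carbonyl carbon C2 and is bonded to C9, which bears the trifluoromethyl group. Bridgehead C10 carries the ring oxygen O4 and is bonded to C1, which bears the methyl group.

B: What joins the two bridgeheads?

A: Three bridges: C2 with O4, C8 with C1, and C9 with C7.

B: What kind of step is it, as drawn?

A: As drawn, from left to right, this step is a retro-Diels-Alder loss of carbon dioxide from the bicyclic adduct of a 2-pyrone and an alkyne.

B: So C3-C2 and C10-O4 break, and the six carbons of the bridgeheads and the two remaining bridges end up in the ring on the right. How high is the saddle point on that path, and does "the barrier" stay one number whichever energy is quoted?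

A: Unless something else is named, an energy here is an electronic energy at ωB97M-V/def2-TZVP on geometries from B3LYP-D3(BJ)/def2-SVP in the gas phase, and a barrier is counted from the reactant at its lowest located minimum. For this saddle point the calculation finds a barrier in electronic energy above the reactant at its lowest located minimum at ωB97M-V/def2-TZVP//B3LYP-D3(BJ)/def2-SVP in the gas phase that comes to 21.2 kcal/mol.

B: That is the bare electronic energy. What happens once vibrations enter?

A: With zero-point energy the step has a barrier in electronic energy with zero-point energy above the reactant at its lowest located minimum at ωB97M-V/def2-TZVP//B3LYP-D3(BJ)/def2-SVP in the gas phase that comes to 19.3 kcal/mol. Next comes a barrier in enthalpy above the reactant at its lowest located minimum at ωB97M-V/def2-TZVP//B3LYP-D3(BJ)/def2-SVP in the gas phase that comes to 19.5 kcal/mol.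

B: And free energy?

A: The harmonic treatment gives a barrier in free energy (harmonic, 1 atm) above the reactant at its lowest located minimum at ωB97M-V/def2-TZVP//B3LYP-D3(BJ)/def2-SVP in the gas phase that comes to 19.0 kcal/mol. Its counterpart at the other standard state is a barrier in free energy (harmonic, 1 M) above the reactant at its lowest located minimum at ωB97M-V/def2-TZVP//B3LYP-D3(BJ)/def2-SVP in the gas phase that comes to 19.0 kcal/mol.

B: What does the treatment of low modes after Grimme do?

A: It places each vibration's entropy between that of a harmonic oscillator and that of a free rotor, the closer to the rotor the softer the vibration, and it leaves zero-point energy and enthalpy harmonic.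

B: What comes out for this step?

A: That treatment yields a barrier in free energy (low modes after Grimme, 1 atm) above the reactant at its lowest located minimum at ωB97M-V/def2-TZVP//B3LYP-D3(BJ)/def2-SVP in the gas phase that comes to 19.1 kcal/mol. At the other standard state the step has a barrier in free energy (low modes after Grimme, 1 M) above the reactant at its lowest located minimum at ωB97M-V/def2-TZVP//B3LYP-D3(BJ)/def2-SVP in the gas phase that comes to 19.1 kcal/mol.

B: Now keep the structures and change the level of theory.

A: Keeping the structures of the saddle point and of the minima on both sides as B3LYP-D3(BJ)/def2-SVP gave them, the barrier in electronic energy above the reactant at its lowest located minimum in the gas phase is 16.1 kcal/mol at B3LYP-D3(BJ)/def2-SVP, 15.6 kcal/mol at B3LYP/6-31G(d), 21.5 kcal/mol at M06-2X/def2-TZVP, 20.1 kcal/mol at ωB97X-D/def2-TZVP and 21.2 kcal/mol at ωB97M-V/def2-TZVP.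

B: And each one against the level of the geometries?

A: Taken one at a time, in electronic energy in the gas phase, the change from B3LYP-D3(BJ)/def2-SVP to B3LYP/6-31G(d)//B3LYP-D3(BJ)/def2-SVP moves the barrier, counted from the reactant at its lowest located minimum, by 0.5 kcal/mol, which counts as about the same. Then, in electronic energy in the gas phase, the change from B3LYP-D3(BJ)/def2-SVP to M06-2X/def2-TZVP//B3LYP-D3(BJ)/def2-SVP raises the barrier, counted from the reactant at its lowest located minimum, by 5.4 kcal/mol. Finally, in electronic energy in the gas phase, the change from B3LYP-D3(BJ)/def2-SVP to ωB97X-D/def2-TZVP//B3LYP-D3(BJ)/def2-SVP raises the barrier, counted from the reactant at its lowest located minimum, by 4.0 kcal/mol.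

B: What do the continuum models do?

A: Of the four treatments, going from the gas phase to a conductor-like polarizable continuum model of acetonitrile at B3LYP-D3(BJ)/def2-SVP, in electronic energy, moves the barrier, counted from the reactant at its lowest located minimum, by 0.9 kcal/mol, which counts as about the same, and going from the gas phase to the SMD (solvation model based on density) continuum model of acetonitrile at B3LYP-D3(BJ)/def2-SVP, in electronic energy, moves the barrier, counted from the reactant at its lowest located minimum, by 0.8 kcal/mol, which counts as about the same. Then, going from the gas phase to a conductor-like polarizable continuum model of toluene at B3LYP-D3(BJ)/def2-SVP, in electronic energy, moves the barrier, counted from the reactant at its lowest located minimum, by 0.4 kcal/mol, which counts as about the same, and going from the gas phase to the SMD (solvation model based on density) continuum model of toluene at B3LYP-D3(BJ)/def2-SVP, in electronic energy, moves the barrier, counted from the reactant at its lowest located minimum, by 0.4 kcal/mol, which counts as about the same.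

B: Where does the step lead?

A: The step shows a -52.1 kcal/mol reaction energy in electronic energy between the minima at the two ends of the path at B3LYP-D3(BJ)/def2-SVP in the gas phase. It also has a -46.9 kcal/mol reaction energy in electronic energy between the minima at the two ends of the path at ωB97M-V/def2-TZVP//B3LYP-D3(BJ)/def2-SVP in the gas phase.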